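Read the reactant `[H]/[O+:4]=[C-:3]/[C:6](C)(O)/[C:7](N)=C/C` from its reacting atoms outward. C3 is drawn with a negative formal charge and a double bond to O4, which bears a hydrogen and a positive formal charge. C3 has one carbon neighbour, C6. C6 is a saturated carbon with four substituents: C3, a methyl group, a hydroxyl group and C7. C7 belongs to a carbon-carbon double bond, holds an amino group, and its alkene partner holds a methyl group.

What has to change to reach the product `C/C=[C:7](N)/[C:3]([OH:4])=[C:6](\C)O`? There C7 is attached to C3 and has left C6. The bond C3-C7 forms and the bond C6-C7 breaks, so the aminoalkenyl group moves as a whole from one carbon to its neighbour. As drawn, C3-O4 drops to a single bond, leaving an ordinary hydroxyl group on C3, and C3-C6 rises to a double bond. The formal charges are gone, and both carbons of the new double bond carry a hydroxyl group.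

What shape does the saddle point have? The migrating carbon is in contact with both its old and its new partner, so the reacting atoms C3, C6 and C7 form a ring of three atoms there.

How high is the climb to that ring, and how much does the answer depend on the method chosen? A convention comes ahead of any number: the level is B3LYP-D3(BJ)/def2-SVP in the gas phase and the energies are given in electronic energy, unless something else is named; a barrier is counted from the minimum at the reactant end of the path. The saddle point and the minima on both sides were optimised at that level, and every other level is a single point on those geometries. For the geometry's own level the calculation gives a barrier of 15.9 kcal/mol in electronic energy above the minimum at the reactant end of the path at B3LYP-D3(BJ)/def2-SVP in the gas phase, and along with it a reaction energy of -52.0 kcal/mol in electronic energy between the minima at the two ends of the path at B3LYP-D3(BJ)/def2-SVP in the gas phase.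

What happens with the same functional and basis set when the dispersion term is left out? The calculation gives a barrier of 15.5 kcal/mol in electronic energy above the minimum at the reactant end of the path at B3LYP/def2-SVP//B3LYP-D3(BJ)/def2-SVP in the gas phase. Set against the starting value, going from B3LYP-D3(BJ)/def2-SVP to B3LYP/def2-SVP//B3LYP-D3(BJ)/def2-SVP, in electronic energy in the gas phase, moves the barrier, counted from the minimum at the reactant end of the path, by 0.4 kcal/mol, which counts as about the same. The step then comes with a reaction energy of -52.6 kcal/mol in electronic energy between the minima at the two ends of the path at B3LYP/def2-SVP//B3LYP-D3(BJ)/def2-SVP in the gas phase.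

What does another functional in another basis set give? The calculation gives a barrier of 16.0 kcal/mol in electronic energy above the minimum at the reactant end of the path at M06-2X/def2-TZVP//B3LYP-D3(BJ)/def2-SVP in the gas phase. As for the shift, going from B3LYP-D3(BJ)/def2-SVP to M06-2X/def2-TZVP//B3LYP-D3(BJ)/def2-SVP, in electronic energy in the gas phase, moves the barrier, counted from the minimum at the reactant end of the path, by 0.1 kcal/mol, which counts as about the same. Beside it stands a reaction energy of -50.1 kcal/mol in electronic energy between the minima at the two ends of the path at M06-2X/def2-TZVP//B3LYP-D3(BJ)/def2-SVP in the gas phase.

And the third functional, in that same basis set? Here the calculation gives a barrier of 17.8 kcal/mol in electronic energy above the minimum at the reactant end of the path at ωB97M-V/def2-TZVP//B3LYP-D3(BJ)/def2-SVP in the gas phase, with a reaction energy of -47.2 kcal/mol in electronic energy between the minima at the two ends of the path at ωB97M-V/def2-TZVP//B3LYP-D3(BJ)/def2-SVP in the gas phase. As for the shift, going from B3LYP-D3(BJ)/def2-SVP to ωB97M-V/def2-TZVP//B3LYP-D3(BJ)/def2-SVP, in electronic energy in the gas phase, raises the barrier, counted from the minimum at the reactant end of the path, by 1.9 kcal/mol.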